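`C=CC[N:8]=[N+:3]=[N-:1].FC(F)(F)[C:2]#[C:7]C(F)(F)F>>C=CC[n:8]1[n:3][n:1][c:7](C(F)(F)F)[c:2]1C(F)(F)F`

`C=C[N:8]=[N+:3]=[N-:1].FC(F)(F)[C:2]#[C:7]C(F)(F)F>>C=C[n:8]1[n:3][n:1][c:7](C(F)(F)F)[c:2]1C(F)(F)F`

Read from left to right, both reactions drawn here are of one class: each is a 1,3-dipolar cycloaddition of an azide to an alkyne.

Between the two structures one group changes, the group on N8: the allyl member carries an allyl group there, the vinyl member a vinyl group. In the allyl member a methylene carbon is bonded to N8 and links it to a carbon-carbon double bond; in the vinyl member a carbon of the double bond is itself bonded to N8. The azide chain runs N8, N3, N1, with a formal positive charge on N3 and a formal negative charge on N1. The other molecule is the same in both members: an alkyne whose triple bond joins C2 and C7, each of these carbons bearing a trifluoromethyl group. In both reactions two bonds form, N8-C2 and N1-C7, and no bond breaks as drawn. C2-C7 is a triple bond in the alkyne and a ring bond in the product; N3-N1 is a double bond in the azide and a ring bond in the product. The changed group thus sits on N8 itself, an atom that gains a bond, and none of its own carbons gains or loses one. Each product is a triazole, a five-membered ring of three nitrogen atoms and two carbon atoms. The ring runs N8, N3, N1, C7, C2, with a trifluoromethyl group on each of C7 and C2. N8 keeps the allyl group in the allyl member's product and the vinyl group in the vinyl member's product, each with its carbon-carbon double bond as drawn in the azide.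

No lower barrier is named where the two lie within 1.0 kcal/mol; electronic energy and the gas phase apply to every barrier here; the geometries come from B3LYP-D3(BJ)/def2-SVP for both levels; the zero of both barriers is the separated molecules.

The barriers at B3LYP-D3(BJ)/def2-SVP are 5.7 kcal/mol for the allyl member and 8.5 kcal/mol for the vinyl member, a gap of 2.8 kcal/mol with the allyl member as the lower.

For the allyl member the barrier at B3LYP-D3(BJ)/def2-TZVP is 11.3 kcal/mol, for the vinyl member it is 13.2 kcal/mol; the allyl member's is the lower by 1.9 kcal/mol.

The change from B3LYP-D3(BJ)/def2-SVP to B3LYP-D3(BJ)/def2-TZVP moves the allyl member's barrier by +5.6 kcal/mol and the vinyl member's by +4.7 kcal/mol: the gap (the vinyl member's barrier less the allyl member's) goes from +2.8 kcal/mol to +1.9 kcal/mol and so moves by 0.9 kcal/mol.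

Across 510 counted pairs of 385 reactions in this class, the same change of level moves a barrier by 3.9 kcal/mol in the median and a pair's gap by 0.3 kcal/mol, sizes without sign; eight of ten gaps move by 0.7 kcal/mol or less; among the 267 pairs with a called gap at B3LYP-D3(BJ)/def2-SVP the order is the same at B3LYP-D3(BJ)/def2-TZVP for 217, the other way round for 1 and too close to call for 49; this pair is among those counted.

Should a further pair of this class come up, take the gap at B3LYP-D3(BJ)/def2-SVP as the estimate of the gap at B3LYP-D3(BJ)/def2-TZVP, usually to within 0.7 kcal/mol; the barriers themselves move at least twice as far: 3.9 kcal/mol in the median against 0.3 kcal/mol; the 0.7 kcal/mol comes from the spread of the gaps' moves and says nothing of the error of either level.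

With 0.9 kcal/mol, the move of this pair's gap lies beyond the allowance of 0.7 kcal/mol; and the order stands: the lower barrier is the allyl member's at B3LYP-D3(BJ)/def2-SVP and at B3LYP-D3(BJ)/def2-TZVP.

How often such an estimate holds was counted on some computed cases of the class; for further cases it may hold less often.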